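What actually happens when this sulfur anion meets this sulfur cation, and how high is the barrier?

Let us take it slowly and begin at the reactant end, with the structures themselves: `C[S-:8].C[S@+:1](CC1CC1)[CH3:9]>>C[S:8][CH3:9].C[S:1]CC1CC1`. The anion is `C[S-:8]` and the cation is `C[S+:1]([CH3:9])CC1CC1`. In the anion, S8 carries the negative charge and one methyl group. In the cation, S1 carries the positive charge and three carbon groups: an unlabelled methyl group, the methyl carbon C9, and a methylene group. That methylene group leads on to a three-membered ring, which appears unchanged on the right of the arrow. At this end S1 holds C9, and S8 holds only its own methyl group.

On the right stand `C[S:8][CH3:9]` and `C[S:1]CC1CC1`, both neutral. Count the carbon neighbours at each sulfur: S8 goes from one to two, S1 from three to two. Reading across the arrow, exactly two bonds change: S8-C9 forms and C9-S1 breaks. Both of these bonds involve C9, so C9 is the atom to watch. Everything else in the drawing stays as it is.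

As drawn, from left to right, this step is a bimolecular nucleophilic substitution at an onium salt by an anion.

Two conventions will serve us for the rest of the way. Unless something else is named, barriers are counted from the complex of the two partners and given in electronic energy, in a conductor-like polarizable continuum model of acetonitrile, at B3LYP-D3(BJ)/ma-def2-SVP (with p functions on hydrogen); the geometries were optimised in that medium too. Also, by bond order is meant the Wiberg bond order in the IAO basis, by charge the IAO charge.

The drawing tells us which bonds change, and it leaves the energy and the geometry along the way open. Where does the transition state lie? The transition state lies at 40% of the stretch of the path in which the bonds change.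

Now keep your eye on C9, with S8 on one side of it and S1 on the other. 40% of the way along the stretch of the path in which the bonds change, the electronic energy at B3LYP-D3(BJ)/ma-def2-SVP (with p functions on hydrogen) in a conductor-like polarizable continuum model of acetonitrile lies 12.2 kcal/mol above the complex of the two partners; S8-C9 measures 2.57 Å (bond order 0.40), C9-S1 measures 2.23 Å (0.55).

How high is the climb to that point? The climb comes out as a barrier of 12.2 kcal/mol at B3LYP-D3(BJ)/ma-def2-SVP (with p functions on hydrogen) in a conductor-like polarizable continuum model of acetonitrile, in electronic energy, above the complex of the two partners. Right beside it stands a barrier of 16.9 kcal/mol at ωB97M-V/def2-TZVP//B3LYP-D3(BJ)/ma-def2-SVP (with p functions on hydrogen) in a conductor-like polarizable continuum model of acetonitrile, in electronic energy, above the complex of the two partners.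

How far has the bond change come at that transition state, on the scale of bond order? At the transition state the two forming and breaking bonds stand, on average, at 42% of their change in bond order; under 40% counts as early and over 60% as late, so it is central; the per cent of the stretch measures something else, the place on the way.

The path runs in one stage.

Next, stay with the same three atoms and look again at S8-C9 and C9-S1 on the far side of the barrier. 96% of the way along the stretch of the path in which the bonds change, the electronic energy at B3LYP-D3(BJ)/ma-def2-SVP (with p functions on hydrogen) in a conductor-like polarizable continuum model of acetonitrile lies 14.5 kcal/mol below the complex of the two partners; S8-C9 measures 1.99 Å (bond order 0.94), C9-S1 measures 2.78 Å (0.05). At 96% of that stretch the path is not yet at its end: the energy there lies 12.3 kcal/mol above the minimum at the product end of the path. The step as a whole carries a -26.8 kcal/mol reaction energy at B3LYP-D3(BJ)/ma-def2-SVP (with p functions on hydrogen) in a conductor-like polarizable continuum model of acetonitrile, in electronic energy, between the minima at the two ends of the path.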